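`[Au+:5]<-1(<-[C:2](c2c([NH2:1])c([O:4]C)ncc2-c2cnc3c(c2)c(C)nc(n3)N)#[C:7]1C)<-[P:6](C(C)(C)C)(C)C(C)(C)C>>[Au:5](<-[P:6](C)(C(C)(C)C)C(C)(C)C)[C:2]1c2c(c([O:4]C)ncc2-c2cc3c(nc(N)nc3nc2)C)[NH2+:1][C:7]=1C`

You asked what the gold does to this alkyne. Both energies and geometries were taken from OrbMol v2, which is a neural network potential. An arrow in the drawing shows a ligand atom that lends electrons to the metal, and arrows from neighbouring carbons stand for one side-on hold.

Start at the far end, with a pyrimidine ring fused to a pyridine ring; the pyrimidine ring carries an amino group and a methyl group. This fused unit is attached to a second pyridine ring. Along that ring come the methoxy group through O4, then the amino nitrogen N1 with its H1, then C2. From C2 the triple bond runs to C7, which carries a methyl group, and Au5 sits on both alkyne carbons. At the start Au5 carries di-tert-butylmethylphosphine. The system is a cation with one charge, computed without a counterion.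

What happens here is the attack of an ortho heteroatom on an aryl alkyne bound to gold. As drawn, C7-N1 forms while Au5-C7 breaks, and the drawing of the final form has a five-membered ring holding N1, C7, C2 and two pyridine carbons.

How far apart are N1 and C7 as the ring closes? C7-N1 is 2.31 Å at the transition state and 1.52 Å at the end. And what does the gold do meanwhile? Au5-C7 runs from 2.30 Å at the start to 2.68 Å in the transition state and to 3.03 Å at the end. At the transition state Au5-C2 measures 2.13 Å; it is 2.34 Å at the start and 2.08 Å at the end. Does the metal slide along the alkyne? The angle Au5-C2-C7 goes from 73° through 101° at the saddle to 124°. C2-C7 is 1.22 Å at the start, 1.26 Å in the transition state and 1.34 Å at the end. Does the phosphorus stay in line with the metal and C2? The angle P6-Au5-C2 is 173° both at the transition state and at the end. Does H1 stay by O4? The distance H1···O4 goes from 2.3 Å through 2.7 Å in the transition state to 2.9 Å.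

What does the step cost? OrbMol v2 imitates ωB97M-V/def2-TZVPD, and a small network trained at that level on like steps corrected its electronic energies. The electronic energies hold no zero-point energy. Energies are gas-phase electronic energy, counted from the starting form. The ring closure has an activation barrier of 13.6 kcal/mol. One starting conformer underlies the barrier. Counted from the start, the final form is 6.6 kcal/mol lower. Ring opening has a return barrier of 20.2 kcal/mol.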